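`CC(C)[C:5]([C:1]1=[C:6]([CH3:4])CCC1)=[O:7]>>CC(C)/[C:5](=[C:1]1\CCC[C:6]1=[CH2:4])[OH:7]`

`Fc1cc(F)cc([C:5]([C:1]2=[C:6]([CH3:4])CCC2)=[O:7])c1>>Fc1cc(F)cc(/[C:5](=[C:1]2\CCC[C:6]2=[CH2:4])[OH:7])c1`

Each of the two reactions drawn here, read from left to right, is a [1,5] sigmatropic shift of hydrogen from a methyl group, cis to the carbonyl group, to the oxygen of an enone or enal, giving a dienol.

What stays the same in both reactions is the core of the reactant, a five-membered carbocycle with one ring double bond and a substituent on each of its two alkene carbons. That double bond is C6-C1. C1 carries the carbonyl carbon C5 with its oxygen O7, and C6 carries the methyl carbon C4, one of whose hydrogens is H4. In the isopropyl member and the 3,5-difluorophenyl member alike, one bond forms, H4-O7, and one bond breaks, H4-C4. In the same step, C4-C6 rises to a double bond, C1-C5 rises to a double bond, C6-C1 drops to a single bond and C5-O7 drops to a single bond.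

The one group that is changed sits on C5. In the isopropyl member it is an isopropyl group, bonded through its central carbon; in the 3,5-difluorophenyl member it is a benzene ring with a fluorine at each of the two positions meta to C5. C5 is thus an atom of the reacting chain: it keeps its three neighbours, O7, C1 and the group, while its bonds to O7 and C1 change order. The bond from C5 to the group is drawn alike on both sides, and no atom of the group takes part in a bond that forms or breaks. Each product is a dienol, with a hydroxyl group on C5 and a ring that bears two exocyclic double bonds, one to C5 and one to the methylene end C4.

The two barriers have the same kind of zero: the reactant at its lowest located minimum; each structure is the one optimised in the gas phase, with the solvent model added by a single-point calculation; electronic energy and the level B3LYP-D3(BJ)/def2-SVP apply to every barrier here; gaps of 1.0 kcal/mol or less are left uncalled.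

For the isopropyl member the barrier in the gas phase is 29.2 kcal/mol, for the 3,5-difluorophenyl member it is 28.0 kcal/mol, a gap of 1.2 kcal/mol with the 3,5-difluorophenyl member as the lower.

In a conductor-like polarizable continuum model of toluene the calculation gives 29.9 kcal/mol for the isopropyl member and 28.7 kcal/mol for the 3,5-difluorophenyl member: the two lie 1.2 kcal/mol apart, and the 3,5-difluorophenyl member has the lower barrier.

The change from the gas phase to the conductor-like model of toluene moves the isopropyl member's barrier by +0.7 kcal/mol and the 3,5-difluorophenyl member's by +0.7 kcal/mol: taken as the 3,5-difluorophenyl member's barrier less the isopropyl member's, the gap is -1.2 kcal/mol before the change and after, the same to the tenth.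

For the 93 pairs counted in this class, which 86 reactions make up, the median size of a barrier's move is 0.6 kcal/mol, that of a gap's move 0.1 kcal/mol; 0.2 kcal/mol or less is the move of eight gaps in ten; among the 36 pairs with a called gap in the gas phase the order is the same in the conductor-like model of toluene for 32, the other way round for none and too close to call for 4; this pair is among those counted.

As for a further pair of this class, the gap in the gas phase carries over to the conductor-like model of toluene as it is, within 0.2 kcal/mol in eight cases of ten; against a gap's 0.1 kcal/mol, a barrier's own median move is 0.6 kcal/mol: twice as much or more; these numbers leave aside how near the continuum model comes to the truth.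

The gap of this pair moves by 0.0 kcal/mol, which lies within the 0.2 kcal/mol that covers eight cases of ten; and the order stands: the lower barrier is the 3,5-difluorophenyl member's in the gas phase and in the conductor-like model of toluene.

How often such an estimate holds was counted on some computed cases of the class; for further cases it may hold less often.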